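The groups around the reacting atoms can be read off the drawing: `c1c(OC)c(cc2c1C(=O)/C(=C/[C@H]1CC[N:6]1Cc1ccccc1)C2)OC.[CH3:8][Cl:7]>>COc1cc2c(cc1OC)C(=O)/C(=C/[C@H]1CC[N@+:6]1(Cc1ccccc1)[CH3:8])C2.[Cl-:7]`. The substrate holds a four-membered ring of three carbons and one nitrogen. That nitrogen, N6, carries two ring carbons and a benzyl group, and it bears no hydrogen. In the chloromethane, C8 carries three hydrogens and Cl7. In the products, N6 carries four carbons and a formal positive charge, and Cl7 stands apart as an anion. N6-C8 forms and C8-Cl7 breaks.

The drawing shows a substitution of halide by a tertiary amine.

A sceptic asks what a quoted barrier for this step really refers to. Which kind of energy is meant? And which zero lies beneath it? Neither question can be answered from the drawing.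

One convention has to be fixed before any number appears: the zero is the isolated molecules, in gas-phase electronic energy, where nothing else is named. OrbMol v2 (a neural network potential) produced energies and structures. On that footing the saddle point carries a 26.4 kcal/mol barrier, in electronic energy, above the isolated molecules. The barrier is that of one initial conformer.

What becomes of this number when the kind of energy is changed? The free energy used here treats low modes after Grimme: the entropy of each vibration lies between that of a harmonic oscillator and that of a free rotor, the softer vibrations lying closer to the rotor, while zero-point energy and enthalpy stay harmonic. The barrier measured from the isolated molecules rises by 13.0 kcal/mol when free energy (Grimme's treatment of low modes, at 298 K and 1 atm) replaces electronic energy. The same saddle point then shows a 39.4 kcal/mol barrier, in free energy, above the separate molecules.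

The zero needs the same scrutiny. The two partners can be counted apart, or as the pair they form with each other. The second choice brings a 29.2 kcal/mol barrier, in electronic energy, above the partners' complex. The electronic barrier is 2.8 kcal/mol higher from the partners' complex than from the separated molecules. One more number stands on that second zero: a 32.1 kcal/mol barrier, in free energy, above the complex of the two partners. The potential stands in for ωB97M-V with def2-TZVPD.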